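Look at the alkene `C[C:3](C)=[CH:8]c1ncco1` and you can read off what sits on its two reacting atoms: C3 carries two methyl groups, while C8 carries one hydrogen and an oxazole ring. Now look at its partner, `[CH:9]#[N+:1][S-:6]`. This is a chain of three atoms: C9 carries one hydrogen at one end, N1 stands in the middle with a formal plus charge, and S6 stands at the other end with a formal minus charge.

What can these two molecules do? Each end of the chain can bond to one alkene carbon, and you have two ways to pair them. On the methyl-bearing carbon at carbon path, C9-C3 and S6-C8 form, and you arrive at `C[C:3]1(C)[CH:9]=[N:1][S:6][C@@H:8]1c1ncco1`. On the methyl-bearing carbon at sulfur path, C9-C8 and S6-C3 form, and you arrive at `C[C:3]1(C)[S:6][N:1]=[CH:9][C@@H:8]1c1ncco1`. The name of each path tells you what C3 ends up bonded to. Either product is a five-membered ring with sulfur and nitrogen side by side. C9-N1 is drawn triple in the partner and double in both products, and C3-C8 is drawn double in the alkene and single in both products.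

What would you guess from these structures alone? The forecaster reasoned that the carbon-carbon bond would run ahead of the sulfur-carbon bond. The forecaster thought that C8 would be easy for C9 to reach, with positive character developing on C3. The two methyl groups there were expected to stabilise that charge, and the long sulfur-carbon bond should tolerate them on closing. In the other pairing C9 would have to attack C3 head on and build a quaternary centre, and the leftover cationic character would land on C8. The oxazole ring was expected to offer little stabilisation there. The forecaster expected that the methyl-bearing carbon at sulfur path would have the lower barrier.

Now bring in the energies: energies are given in electronic energy at ωB97M-V/def2-TZVP//B3LYP-D3(BJ)/def2-SVP in the gas phase, unless something else is named, and a barrier is counted from the separated molecules. Concerning the two barriers, the blind forecast that the methyl-bearing carbon at sulfur path would have the lower barrier does not hold: the barrier in electronic energy above the separated molecules at ωB97M-V/def2-TZVP//B3LYP-D3(BJ)/def2-SVP in the gas phase on the methyl-bearing carbon at sulfur path, 11.1 kcal/mol, and that on the methyl-bearing carbon at carbon path, 11.4 kcal/mol, are about the same.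

So what do the two transition states look like? Take the pairing of C9 with C3 and S6 with C8. Its saddle point shows lengths of 2.15 Å for C9-C3 and 2.97 Å for S6-C8 at the transition state of the methyl-bearing carbon at carbon path. Then turn to the pairing of C9 with C8 and S6 with C3. Here the optimised structure has lengths of 2.20 Å for C9-C8 and 2.77 Å for S6-C3 at the transition state of the methyl-bearing carbon at sulfur path.

How far apart do the two barriers lie? The barrier in electronic energy above the separated molecules at ωB97M-V/def2-TZVP//B3LYP-D3(BJ)/def2-SVP in the gas phase of the methyl-bearing carbon at carbon path and that of the methyl-bearing carbon at sulfur path lie 0.3 kcal/mol apart, which counts as about the same. The methyl-bearing carbon at sulfur path and the methyl-bearing carbon at carbon path lie too close to name a winner.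

What, then, sets the two transition states apart? You need one convention for this question: bond orders are Wiberg bond orders in the IAO basis, at B3LYP-D3(BJ)/def2-SVP. Start with the progress of the new bonds: the mean share of their change in bond order that the two forming bonds have made at the transition state of the methyl-bearing carbon at sulfur path, 30%, and that at the transition state of the methyl-bearing carbon at carbon path, 27%, are about the same. The transition state is early in both paths.

Next, do the two new bonds of a path keep pace with each other? The synchronicity at the transition state of the methyl-bearing carbon at sulfur path, 0.96, is larger than that at the transition state of the methyl-bearing carbon at carbon path, 0.77. Looking at the saddle point of the sulfur pairing, at the transition state of the methyl-bearing carbon at sulfur path, C9-C8 and S6-C3 are about equally far along.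

And what about the two products, measured from the separated starting molecules? The reaction energy in electronic energy between the separate, relaxed molecules of the two sides at ωB97M-V/def2-TZVP//B3LYP-D3(BJ)/def2-SVP in the gas phase on the methyl-bearing carbon at sulfur path, -49.1 kcal/mol, and that on the methyl-bearing carbon at carbon path, -48.2 kcal/mol, are about the same.

One more pair of barriers deserves your attention. The barrier in electronic energy above the separated molecules at B3LYP-D3(BJ)/def2-SVP in the gas phase on the methyl-bearing carbon at sulfur path, 7.1 kcal/mol, is higher than that on the methyl-bearing carbon at carbon path, 5.7 kcal/mol.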